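Read from left to right, `C[N:2]=[N+:9]=[N-:5].Fc1ccc(C[C:1]#[CH:4])cc1>>C[n:2]1[n:9][n:5][c:1](Cc2ccc(F)cc2)[cH:4]1` has a methyl group on N2 of methyl azide, a methylene group on C1 of the alkyne, and a hydrogen on C4.

As drawn, from left to right, this step is a 1,3-dipolar cycloaddition of an azide to an alkyne.

The azide is a chain of three nitrogens, N2, N9 and N5, with a formal positive charge on N9 and a formal negative charge on N5; N5 bears no substituent. The methylene group on C1 links the alkyne to a benzene ring, which carries fluorine para to that methylene group. C1 and C4 are the two carbons of the triple bond, and C4 is the terminal carbon of the alkyne. The product is one neutral molecule, a triazole with a ring of five atoms: N2, N9, N5, C1 and C4. Two bonds are new on the product side: N2-C4 forms between the methyl-bearing nitrogen and the hydrogen-bearing carbon, and N5-C1 forms between the unsubstituted end of the azide and the carbon with the methylene group. The triple bond of the alkyne and the two cumulated double bonds of the azide have no counterpart in the product, where C4-C1, N2-N9 and N9-N5 are ring bonds. Neither formal charge remains. C4, with its hydrogen, is the ring atom between N2 and C1.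

By reaction energy is meant the difference between the separate, relaxed molecules of the two sides; the comparison is of electronic energies in the gas phase; both levels are run on one set of geometries, from B3LYP-D3(BJ)/def2-SVP.

From B3LYP-D3(BJ)/def2-SVP to B3LYP-D3(BJ)/def2-TZVP this step's reaction energy goes from -76.3 kcal/mol to -68.2 kcal/mol, a shift of +8.1 kcal/mol.

For this class (427 counted steps), the same change of level shifts the reaction energy by +8.2 kcal/mol in the median, by +7.1 kcal/mol to +9.3 kcal/mol in eight of ten; this step, one of those counted, lies inside that span.

For a further step of this class, add 8.2 kcal/mol to the value at B3LYP-D3(BJ)/def2-SVP, and the result estimates its reaction energy at B3LYP-D3(BJ)/def2-TZVP; the margin is 1.1 kcal/mol (how far the span above reaches from its median); it is the shift's spread that the margin measures: how near either level comes to the true value is another matter.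

On this step: -76.3 kcal/mol plus 8.2 kcal/mol gives -68.1 kcal/mol; at B3LYP-D3(BJ)/def2-TZVP the calculation gives -68.2 kcal/mol; the difference, 0.1 kcal/mol, is inside the margin.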